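Which bonds does this step make and unmake, and between which atoms? In `CCC(=O)[N-:8][N+:5](C)=[CH2:9].[CH:7]#[CH:4]>>CCC(=O)[N:8]1[N:5](C)[CH2:9][CH:7]=[CH:4]1`, N8 carries a propanoyl group and N5 a methyl group, while C9 is a methylene end with two hydrogens and C7 and C4 carry one hydrogen each. As drawn, from left to right, this step is a 1,3-dipolar cycloaddition of an azomethine imine to an alkyne. On the left, `[CH2:9]=[N+:5](C)[N-:8]C(=O)CC` is an open chain in which C9 is joined by a double bond to N5, and N5 by a single bond to N8. N5 bears the formal positive charge and N8 the formal negative charge, and the carbonyl carbon of the propanoyl group stands directly on N8. Its partner `[CH:7]#[CH:4]` is ethyne, a two-carbon molecule whose C7 and C4 share a triple bond. On the right, `CCC(=O)[N:8]1[CH:4]=[CH:7][CH2:9][N:5]1C` is one molecule, a five-membered ring with two neighbouring nitrogens and one carbon-carbon double bond. Two new bonds appear in it: C9-C7 forms at one end of the chain, and N8-C4 forms at the other. N5 and N8 carry no formal charge there. C9-N5 drops to a single bond. The carbon-carbon triple bond of ethyne is a double bond in the ring. By reaction energy is meant the difference between the separate, relaxed molecules of the two sides; all energies are electronic energies in the gas phase; only the level of the energy changes: the geometries are those of B3LYP-D3(BJ)/def2-SVP. This step's reaction energy is -60.6 kcal/mol at B3LYP/def2-SVP and -66.4 kcal/mol at B3LYP-D3(BJ)/def2-SVP: the reaction energy shifts by -5.8 kcal/mol. In this class, with 137 steps counted, the median shift is -7.9 kcal/mol and eight of ten fall between -9.4 kcal/mol and -6.8 kcal/mol; this step, one of those counted, lies over that span. Given a further step of the class, its reaction energy at B3LYP/def2-SVP less 7.9 kcal/mol stands for the one at B3LYP-D3(BJ)/def2-SVP, with a margin of 1.5 kcal/mol (how far the span above reaches from its median); that margin is on the change of level alone. On this step: -60.6 kcal/mol less 7.9 kcal/mol gives -68.5 kcal/mol; the value computed at B3LYP-D3(BJ)/def2-SVP is -66.4 kcal/mol, 2.1 kcal/mol away, outside the margin.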